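Bonds to make in `CCC[c:6]1[n:2][n:9][cH:3][n:10][n:5]1.[CH:4]#[CH:1]>>CCC[C@:6]12[N:2]=[N:9][C@H:3]([N:10]=[N:5]1)[CH:1]=[CH:4]2`: C6-C4 and C3-C1, with none that has to break. The step drawn here, read from left to right, is a Diels-Alder reaction of an azine with an alkyne. The azine is `CCC[c:6]1[n:2][n:9][cH:3][n:10][n:5]1`, a six-membered ring of two carbons and four nitrogens, the nitrogens sitting as two adjacent pairs, N2 with N9 and N5 with N10. C6 and C3 stand opposite each other across that ring, with one nitrogen pair on either side. C6 carries the propyl chain and C3 carries a hydrogen. The alkyne is `[CH:4]#[CH:1]`, plain acetylene, with one hydrogen each on C4 and C1. Inside the azine ring, C6-N2, C6-N5, N9-C3 and N10-C3 each drop to a single bond, while N2-N9 and N5-N10 each rise to a double bond. The triple bond C4-C1 drops to a double bond. The product `CCC[C@:6]12[CH:4]=[CH:1][C@H:3]([N:9]=[N:2]1)[N:10]=[N:5]2` is a bicycle with C6 and C3 as bridgeheads, joined by three bridges of two atoms each. C6 now bears the propyl chain, N2, N5 and C4; C3 bears its hydrogen, N9, N10 and C1. Geometries from B3LYP-D3(BJ)/def2-SVP; on them electronic energies in the gas phase, barriers from the separated molecules. From B3LYP-D3(BJ)/def2-SVP to B3LYP-D3(BJ)/def2-TZVP this step's barrier goes from 13.8 kcal/mol to 16.7 kcal/mol: by +2.9 kcal/mol. Among the 182 steps of its class computed alike the median move is +3.0 kcal/mol; between +2.5 kcal/mol and +4.0 kcal/mol lie eight of ten: this step lies inside that span. What carries over to a next step computed alike is the barrier at B3LYP-D3(BJ)/def2-SVP plus the class's median, with an allowance of 1.0 kcal/mol, as an estimate of the barrier at B3LYP-D3(BJ)/def2-TZVP: in eight of ten cases or more a counted step stayed within the allowance. Left as they are, this step's two barriers are 2.9 kcal/mol apart; once the median is added the distance is 0.1 kcal/mol (the sum: 16.8 kcal/mol): within the allowance. This step is itself among the 182 steps counted.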